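What happens along the path when this sultine loses sulfur dioxide?

Let us take it slowly and begin at the reactant end of the path, writing the whole change down with its labels: `O=[S@@:8]1[CH2:9][C:6](c2ccoc2)=[CH:7][CH2:2][O:4]1>>O=[S:8]=[O:4].c1cc([C:6](=[CH2:9])[CH:7]=[CH2:2])co1`. As drawn, from left to right, this step is a retro-hetero-Diels-Alder loss of sulfur dioxide from a sultine to a diene.

Now go through the left side atom by atom. The ring has six members, and going round it you meet S8, C9, C6, C7, C2 and O4, with O4 closing back onto S8. S8 carries a further oxygen outside the ring, drawn with a double bond. C9 and C2 are methylene carbons. C6 and C7 share the one carbon-carbon double bond of the six-membered ring, and C6 also carries the furan ring, attached through one of its carbons.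

On the right side there are two molecules where the left side has one, and no atom comes in from outside. Sulfur dioxide contains S8 and O4, and the diene contains C9, C6, C7 and C2, with the furan ring on C6. C9 and C2 are its two methylene ends. Two bonds of the ring must therefore break: C9-S8 and C2-O4. In the same step, C9-C6 rises to a double bond, C7-C2 rises to a double bond, C6-C7 drops to a single bond and O4-S8 rises to a double bond.

Two conventions come next. Energies are given in electronic energy at B3LYP-D3(BJ)/def2-SVP in the gas phase, unless something else is named, and a barrier is counted from the minimum at the reactant end of the path. The path computed for this step runs through the exo saddle point, though the endo one is lower in energy. Bond orders are Wiberg bond orders in the IAO basis. Along the path the bonds change in one stage.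

Look at the two ring bonds that must go, C9-S8 and C2-O4. 1% into the stretch of the path in which the bonds change, the electronic energy at B3LYP-D3(BJ)/def2-SVP in the gas phase stands at 2.9 kcal/mol above the minimum at the reactant end of the path; C9-S8 is 2.01 Å long (bond order 0.74), C2-O4 is 1.47 Å long (0.89).

Where on the way does the transition state lie? The transition state lies at 37% of the stretch of the path in which the bonds change.

How high does it stand? The calculation gives a barrier in electronic energy above the minimum at the reactant end of the path at B3LYP-D3(BJ)/def2-SVP in the gas phase that comes to 17.6 kcal/mol. Beside it stands a barrier in electronic energy above the minimum at the reactant end of the path at ωB97M-V/def2-TZVP//B3LYP-D3(BJ)/def2-SVP in the gas phase that comes to 22.6 kcal/mol.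

And how do C9-S8 and C2-O4 stand at that point? 37% into the stretch of the path in which the bonds change, the electronic energy at B3LYP-D3(BJ)/def2-SVP in the gas phase stands at 17.6 kcal/mol above the minimum at the reactant end of the path; C9-S8 is 2.25 Å long (bond order 0.44), C2-O4 is 1.99 Å long (0.38).

How far have the bond changes come there on average? Judged by how far the bond changes have come at the transition state, 53% on average (under 40% early, over 60% late), the transition state is central; the per cent of the stretch says where it lies on the way, which is another measure.

Beyond the saddle point, keep your eye on C9-S8 and C2-O4. 48% into the stretch of the path in which the bonds change, the electronic energy at B3LYP-D3(BJ)/def2-SVP in the gas phase stands at 16.4 kcal/mol above the minimum at the reactant end of the path; C9-S8 is 2.34 Å long (bond order 0.34), C2-O4 is 2.15 Å long (0.23).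

At 48% of that stretch the path is not yet at its end: the energy there lies 11.0 kcal/mol above the minimum at the product end of the path. The calculation finds a reaction energy of 5.4 kcal/mol in electronic energy between the minima at the two ends of the path at B3LYP-D3(BJ)/def2-SVP in the gas phase.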